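A: `NC(C/[CH:2]=[CH:12]\[OH:15])[N:14]=[CH2:3]>>NC1C[CH:2]([CH:12]=[O:15])[CH2:3][NH:14]1` is the first reaction, and `C/[C:13](=[N:8]/[H])[O:1][CH:16]=[O:9]>>C[C:13]#[N:8].[OH:9][CH:16]=[O:1]` is the second reaction. They share no molecule.
B: Take the first one. What goes in?
A: One open chain, `NC(C/[CH:2]=[CH:12]\[OH:15])[N:14]=[CH2:3]`. At one end stands an enol: C2 and C12 are joined by a double bond, and C12 bears the hydroxyl group made of O15 and H15. At the other end stands an imine whose carbon, C3, is a terminal methylene and whose nitrogen is N14. Between the two ends lie a methylene group and a carbon that bears both N14 and a free amino group.
B: Which bonds change?
A: C2-C3 forms, N14-H15 forms, and O15-H15 breaks. Three other bonds change their order in the drawing. C12-C2 drops to a single bond, C12-O15 rises to a double bond, and C3-N14 drops to a single bond.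
B: Which atoms take part at the saddle point?
A: C2, C3, N14, H15, O15 and C12: the reacting atoms form a ring of six atoms at the transition state.
B: And what is there at the end that was not there at the start?
A: The product is `NC1C[CH:2]([CH:12]=[O:15])[CH2:3][NH:14]1`. The chain has closed to a saturated ring of five atoms, four carbons and one nitrogen. The enol has given way to an aldehyde group, which stands on C2. The imine has given way to a ring amine, in which N14 bears the former H15. The free amino group is untouched.
B: How high is the barrier, and from where is it counted?
A: Each barrier is counted from the minimum at the reactant end of the path; all stand at ωB97M-V/def2-TZVP on geometries from B3LYP-D3(BJ)/def2-SVP in the gas phase. Temperature 298.15 K; zero-point and thermal terms from the frequencies at B3LYP-D3(BJ)/def2-SVP. For the first reaction, in kcal/mol: 21.1 in electronic energy, 18.6 with zero-point energy, 17.9 as an enthalpy, 19.4 as a free energy (harmonic, 1 atm), 19.4 as a free energy (low modes after Grimme, 1 M).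
B: Now the second reaction. What goes in?
A: Again one molecule, `C/[C:13](=[N:8]/[H])[O:1][CH:16]=[O:9]`. C13 bears a methyl group, a double bond to N8 and a single bond to O1. N8 carries H8. O1 links C13 to a formyl group, in which C16 is doubly bonded to O9.
B: Which bonds change here?
A: O9-H8 forms, N8-H8 breaks, and C13-O1 breaks. O1-C16 rises to a double bond, and C16-O9 drops to a single bond. C13-N8 is drawn double on the left and triple on the right.
B: And the atoms at the saddle point?
A: H8, N8, C13, O1, C16 and O9: here too the reacting atoms form a ring of six atoms at the transition state.
B: What is there at the end?
A: Two products: `C[C:13]#[N:8]`, which is acetonitrile, and `[OH:9][CH:16]=[O:1]`, which is formic acid. The nitrile keeps the methyl group, C13 and N8. The acid holds the former H8 on O9, and O1 is now its carbonyl oxygen.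
B: And its barrier, in the same five kinds of energy?
A: The barrier of the second reaction, kind by kind, in kcal/mol: 22.9 (electronic energy), 19.2 (with zero-point energy), 19.2 (enthalpy), 19.4 (free energy, harmonic, 1 atm), 19.2 (free energy, low modes after Grimme, 1 M).
B: Set the two side by side. On what do they differ, and in what are they alike?
A: The second reaction's one reactant molecule ends as two molecules, the first reaction's stays one; in both a hydrogen is among the atoms whose bonds form or break.
B: What else do the drawings show?
A: In the first reaction H15 passes from an oxygen, O15, to a nitrogen, N14. In the second reaction H8 passes the other way, from a nitrogen, N8, to an oxygen, O9. The first reaction makes a carbon-carbon bond and ends with an aldehyde and a ring amine. The second reaction makes no carbon-carbon bond; it parts a carbon-oxygen bond and ends with a nitrile and a carboxylic acid. In each, three other bonds change their order. The two differ in much else, down to the groups that merely look on: an amino group and a methylene there, a methyl group here.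
B: What does zero-point energy do to each barrier?
A: In the calculation, zero-point energy shifts the second reaction's barrier by -3.7 kcal/mol and the first reaction's by -2.5 kcal/mol; 1.2 kcal/mol lies between the two steps, and the lower one is the second reaction's.
B: And the step from enthalpy to free energy?
A: From enthalpy to free energy (harmonic, 1 atm) the first reaction's barrier shifts by +1.5 kcal/mol and the second reaction's by +0.2 kcal/mol; 1.3 kcal/mol lies between the two steps, and the higher one is the first reaction's.
B: How do the two zero-point steps stand among other computed reactions?
A: Each has its own group to be held against. Among the 5,363 computed reactions in which one molecule stays one the zero-point step has a median of -2.2 kcal/mol and its first and last tenth at -3.9 kcal/mol and -0.9 kcal/mol: the first reaction's, -2.5 kcal/mol, lies between these two tenths. -3.7 kcal/mol is the second reaction's zero-point step; the 1,588 computed reactions in which one molecule ends as more have a median of -4.2 kcal/mol, with the first tenth at -6.1 kcal/mol and the last at -2.3 kcal/mol: it lies between the two tenths.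
B: The fifth kind of energy refers to another standard state. What does that move do to the barriers?
A: A move of the standard state from 1 atm to 1 M changes neither free-energy barrier: one species goes in and one saddle point comes out in each reaction.
B: Which barrier stands above the other at the two ends of the walk?
A: In electronic energy the second reaction's barrier is the higher by 1.8 kcal/mol; in free energy (low modes after Grimme, 1 M) the first reaction's is, by 0.2 kcal/mol: the order has turned round.
B: How often do pairs of this kind show their zero-point steps in this order?
A: As in 73 of 100 pairs of this kind, the reaction whose molecule ends as more has the lower zero-point step.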